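`CC[C:7](=[O:9])/[C:6](F)=[C:2](/C)[O:1][SiH:8](C)C`

O9-Si8 has to form and O1-Si8 has to break in this step: `CC[C:7](=[O:9])/[C:6](F)=[C:2](/C)[O:1][SiH:8](C)C>>CC/[C:7]([O:9][SiH:8](C)C)=[C:6](\F)[C:2](C)=[O:1]`. The step drawn here, read from left to right, is a 1,5-shift of a silyl group between the two oxygens of a silyl enol ether of a 1,3-dicarbonyl compound. Reactant and product hold the same atoms, so the two are isomers.

The reactant has a run of three reacting carbons, C7, C6 and C2, with an oxygen at each end of the run. C7 bears an ethyl group and is double-bonded to O9, which makes that end a ketone. C6 bears a fluorine atom and is double-bonded to C2. C2 bears a methyl group and O1, and O1 is bonded to Si8. Si8 carries one hydrogen and two methyl groups, and these three stay on silicon through the step. The ethyl group on C7, the fluorine on C6 and the methyl group on C2 also stay where they are. The drawing puts O1 and C7 on the same side of the double bond at C6.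

O9-Si8 forms and O1-Si8 breaks, so the silicon group passes from O1 to O9. The carbon run between the two oxygens takes up the change: C7-C6 rises to a double bond, C2-O1 rises to a double bond, O9-C7 drops to a single bond and C6-C2 drops to a single bond. The product `CC/[C:7]([O:9][SiH:8](C)C)=[C:6](\F)[C:2](C)=[O:1]` is a silyl enol ether at C7 and a methyl ketone at C2, and its drawing puts O9 and C2 on the same side of the new double bond.

Barriers from the reactant at its lowest located minimum, in electronic energy, in the gas phase, on geometries optimised at B3LYP-D3(BJ)/def2-SVP. +0.1 kcal/mol: by so much this step's barrier moves from B3LYP/def2-SVP, 9.5 kcal/mol, to B3LYP-D3(BJ)/def2-SVP, 9.6 kcal/mol. Of its class 96 steps are computed alike: for them that move has a median of -0.3 kcal/mol, and eight of ten lie between -0.8 kcal/mol and +0.4 kcal/mol: this step lies inside that span. The class's median move, -0.3 kcal/mol, is small: what counts on a next step of this class computed alike is the allowance: the barrier at B3LYP/def2-SVP with the median added came within 0.7 kcal/mol of the barrier at B3LYP-D3(BJ)/def2-SVP in eight of ten or more of these steps. On this step itself 9.5 kcal/mol with the median added gives 9.2 kcal/mol, 0.4 kcal/mol from the 9.6 kcal/mol at B3LYP-D3(BJ)/def2-SVP: within that allowance; taken as it is, the barrier at B3LYP/def2-SVP misses that at B3LYP-D3(BJ)/def2-SVP by 0.1 kcal/mol; this step is itself among the 96 steps counted.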